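What becomes of the barrier of this ring closure when the cyclopropyl group is exchanged for a trifluoromethyl group?

Begin with that single change, the only difference between the two reactions. In `[CH:6]#[C:1]C1CC1` a cyclopropyl group stands on C1 of the triple bond, and in `C#CC(F)(F)F` a trifluoromethyl group stands on that same carbon. The other molecule is `[CH2-:3]/[N+:2](C)=[CH:8]/C#N` in both reactions, and its carbons C3 and C8 are the two that take up new bonds. Read the reaction with its labels: `C/[N+:2]([CH2-:3])=[CH:8]\C#N.C1CC1[C:1]#[CH:6]>>C[N:2]1[CH2:3][CH:6]=[C:1](C2CC2)[C@@H:8]1C#N`. C8-C1 forms and C3-C6 forms. The product `C[N:2]1[CH2:3][CH:6]=[C:1](C2CC2)[C@@H:8]1C#N` carries a five-membered ring. So the group sits directly on an atom that gains a bond, and C6, the other end of the triple bond, stands next to it.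

Two questions are open at this point. How high is the barrier with each group? And at the transition state, what happens at the bond on C1, and what happens at the bond on C6, one atom further from the group?

Take the energies now. As a convention, barriers are counted from the separated molecules; unless something else is named they are given in electronic energy, in the gas phase, at ωB97M-V/def2-TZVP//B3LYP-D3(BJ)/def2-SVP. In the calculation, going from the trifluoromethyl member to the cyclopropyl member raises the barrier in electronic energy above the separated molecules at ωB97M-V/def2-TZVP//B3LYP-D3(BJ)/def2-SVP in the gas phase by 4.1 kcal/mol, from -1.7 kcal/mol to 2.4 kcal/mol.

Now look at each member's transition state. The group stands on C1. The bond to ask about next is C8-C1. Here C8-C1 at the transition state of the trifluoromethyl member, 2.55 Å, and that bond at the transition state of the cyclopropyl member, 2.54 Å, are about the same. Then comes C3-C6, at the carbon beside the group: C3-C6 at the transition state of the trifluoromethyl member, 2.49 Å, is longer than that bond at the transition state of the cyclopropyl member, 2.32 Å. Inside each member, C3-C6 at the transition state of the trifluoromethyl member, 2.49 Å, is shorter than C8-C1, 2.55 Å, and C3-C6 at the transition state of the cyclopropyl member, 2.32 Å, is shorter than C8-C1, 2.54 Å.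

How far have the two new bonds come by that point? For this question, the bond orders are of Wiberg's kind, in the IAO basis, at B3LYP-D3(BJ)/def2-SVP. The mean share of their change in bond order that the two forming bonds have made at the transition state of the trifluoromethyl member, 15%, is smaller than that at the transition state of the cyclopropyl member, 22%. In the trifluoromethyl member, at the transition state of the trifluoromethyl member, C3-C6 and C8-C1 are about equally far along. How evenly do the two bonds share the change? The synchronicity at the transition state of the trifluoromethyl member, 0.92, is larger than that at the transition state of the cyclopropyl member, 0.84. Where on the path do the saddle points stand? The transition state is early in both members.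

And where does the step end? With the ring closed, the calculation has it that the reaction energy in electronic energy between the separate, relaxed molecules of the two sides at ωB97M-V/def2-TZVP//B3LYP-D3(BJ)/def2-SVP in the gas phase for the trifluoromethyl member, -83.4 kcal/mol, is lower than that for the cyclopropyl member, -77.8 kcal/mol.

Does the barrier go along with the C3-C6 distance in this pair?

In this pair the lower barrier in electronic energy above the separated molecules at ωB97M-V/def2-TZVP//B3LYP-D3(BJ)/def2-SVP in the gas phase goes with the longer C3-C6 distance at the transition state.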